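How do I read this step from its structures, and what can I carry from its barrier to the next step of its kind?

Take the drawing and look at what sits on each reacting atom: `CCC[C@H:6]1[CH2:1][C:5](=O)[O:8]1>>CCC[CH:6]=[CH2:1].O=[C:5]=[O:8]`.

The step drawn here, read from left to right, is a loss of carbon dioxide from a beta-lactone ([2+2] cycloreversion to an alkene).

The reactant holds a single ring of four atoms, three carbons and one oxygen. Going round it, C6 is bonded to C1, C1 to C5, C5 to O8, and O8 back to C6. C6 is the substituted ring carbon: it carries a propyl chain and one hydrogen, and it is the one stereocentre of the molecule, drawn with a defined configuration. C1 is a plain methylene group with two hydrogens, standing between C6 and C5. C5 is the carbonyl carbon: it bears an oxygen outside the ring through a double bond, and the ring oxygen O8 through a single bond. The three carbons of the propyl chain carry no labels, and none of their bonds changes.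

Two ring bonds break: C1-C5, between two carbons, and C6-O8, between carbon and oxygen. These two share no atom, and the ring is cut into a piece holding C1 and C6 and a piece holding C5 and its two oxygens. The two ring bonds that remain are C1-C6 and O8-C5, and each rises to a double bond. C1 now bears two hydrogens and its double bond to C6, and C6 bears the propyl chain, one hydrogen and that same double bond, in the alkene `C=CCCC`, which has no stereocentre. C5 now bears two oxygens, each through a double bond, in `O=C=O`.

Geometries from B3LYP-D3(BJ)/def2-SVP; on them electronic energies in the gas phase, barriers from the reactant at its lowest located minimum.

-0.8 kcal/mol: by so much this step's barrier moves from B3LYP/def2-SVP, 36.8 kcal/mol, to B3LYP-D3(BJ)/def2-SVP, 36.0 kcal/mol.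

Among the 166 steps of its class computed alike the median move is -0.8 kcal/mol; between -1.3 kcal/mol and -0.5 kcal/mol lie eight of ten: this step lies inside that span.

What to allow for on a next step of this class computed alike: 0.5 kcal/mol around the barrier at B3LYP/def2-SVP with the class's median added, as in eight of ten or more of these steps.

Tried on this step: 36.0 kcal/mol expected, 36.0 kcal/mol found at B3LYP-D3(BJ)/def2-SVP: off by 0.0 kcal/mol, inside the allowance.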